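`Cc1cc(-c2ccccc2F)c[n:4][c:9]1[N:5]=[N+:3]=[N-:8]`

N4-N8 is the one bond to be made, and none has to be broken, in the reaction `Cc1cc(-c2ccccc2F)c[n:4][c:9]1[N:5]=[N+:3]=[N-:8]>>Cc1cc(-c2ccccc2F)c[n:4]2[c:9]1[n:5][n:3][n:8]2`. As drawn, from left to right, this step is an azide-tetrazole ring closure.

What is the reactant? It is a pyridine ring with N4 as its ring nitrogen and C9 as the ring carbon next to it. C9 carries the azide chain, attached through N5, with N3 in the middle and N8 at the free end. N3 bears the formal positive charge and N8 the formal negative charge. On its other side, C9 is joined to a ring carbon that carries a methyl group. The ring carbon opposite C9 carries a phenyl ring, which has a fluorine on the carbon next to the point of attachment.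

Which atoms meet? N8, the free end of the chain, bonds to N4, the ring nitrogen.

What is new in the product? The product has a new five-membered ring of four nitrogens and one carbon, fused to the six-membered ring. N4 now bears N8 as its third neighbour, and neither N3 nor N8 carries a formal charge. C9-N5, a single bond in the azide, gains double-bond character. N3-N8, drawn double in the azide, is now a bond of the new ring.

The geometries come from B3LYP-D3(BJ)/def2-SVP; the barriers, electronic energies in the gas phase, count from the reactant at its lowest located minimum. From M06-2X/def2-TZVP to ωB97M-V/def2-TZVP this step's barrier goes from 23.1 kcal/mol to 19.6 kcal/mol: by -3.5 kcal/mol. Over 430 steps of the class, computed alike, that change has a median of -3.4 kcal/mol; its middle eight tenths run from -3.6 kcal/mol to -2.9 kcal/mol: this step lies inside that span. For a next step computed alike, put the ωB97M-V/def2-TZVP barrier at the M06-2X/def2-TZVP barrier plus the class's median, allowance 0.5 kcal/mol: in eight of ten cases or more a counted step stayed within the allowance. This step itself: 23.1 kcal/mol at M06-2X/def2-TZVP against 19.6 kcal/mol at ωB97M-V/def2-TZVP, 3.5 kcal/mol apart; with the median added 19.7 kcal/mol, 0.1 kcal/mol apart: within the allowance. This step is not among the 430 steps counted.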